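`CO[C:4]1=[CH:3][C@H:2]2[O:8][C:1](=O)[C@@H:7]1[C:5](C)=[C:10]2C(F)(F)F`

The position that varies in this series is C10, and the groups tried on it are trifluoromethyl, methoxy, bromo and methylthio. The reaction of the trifluoromethyl member is `CO[C:4]1=[CH:3][C@H:2]2[O:8][C:1](=O)[C@@H:7]1[C:5](C)=[C:10]2C(F)(F)F>>CO[c:4]1[cH:3][cH:2][c:10](C(F)(F)F)[c:5](C)[cH:7]1.O=[C:1]=[O:8]`. Every reactant is a bicyclic lactone. A six-membered carbon ring holds two double bonds, and a bridge of one ring oxygen and one carbonyl group spans it. Within the ring, C4 is double-bonded to C3 and carries a methoxy group, C5 is double-bonded to C10 and carries a methyl group, and C10 carries the group that varies. The bridge is attached through O8 at C2 and through C1 at C7. Two bonds break, C7-C1 and C2-O8, and no new bond forms as drawn. The bridge leaves as carbon dioxide, `O=[C:1]=[O:8]`, and O8-C1 rises to a double bond. The carbon ring ends as a benzene ring, in this member `CO[c:4]1[cH:3][cH:2][c:10](C(F)(F)F)[c:5](C)[cH:7]1`, and C7-C4, C7-C5, C3-C2 and C2-C10 gain double-bond character.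

What differs sits on C10 alone. C10 stands in neither breaking bond. It is bonded directly to C2, one end of the breaking C2-O8 bond, and double-bonded to C5, which is bonded to C7, one end of the breaking C7-C1 bond. The methoxy reactant `COC1=C[C@@H]2OC(=O)[C@H]1C(C)=C2OC` and the methylthio reactant `COC1=C[C@H]2OC(=O)[C@@H]1C(C)=C2SC` join their group to the ring through one atom that carries a methyl group, oxygen in the former and sulfur in the latter. The bromo reactant `COC1=C[C@H]2OC(=O)[C@@H]1C(C)=C2Br` has a single halogen atom on the ring, and the trifluoromethyl reactant `COC1=C[C@H]2OC(=O)[C@@H]1C(C)=C2C(F)(F)F` has a carbon that carries three fluorine atoms. Two questions stand open: how high is the barrier in each member, and what changes from member to member along with it?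

The height of the barrier comes next. Energies are given in electronic energy at ωB97M-V/def2-TZVP//B3LYP-D3(BJ)/def2-SVP in the gas phase, unless something else is named, and a barrier is counted from the reactant at its lowest located minimum. The calculation ranks the four reactants in rising order of the barrier in electronic energy above the reactant at its lowest located minimum at ωB97M-V/def2-TZVP//B3LYP-D3(BJ)/def2-SVP in the gas phase: the trifluoromethyl member, 17.7 kcal/mol, and the bromo member, 18.3 kcal/mol, and the methoxy member, 18.4 kcal/mol, and the methylthio member, 18.6 kcal/mol, about the same. The spread amounts to a range of 0.9 kcal/mol between the lowest and the highest value of the barrier in electronic energy above the reactant at its lowest located minimum at ωB97M-V/def2-TZVP//B3LYP-D3(BJ)/def2-SVP in the gas phase in the series. A second figure for the spread is a range of 0.6 kcal/mol between the lowest and the highest value of the barrier in electronic energy above the reactant at its lowest located minimum at B3LYP-D3(BJ)/def2-SVP in the gas phase in the series.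

Does the reaction energy change along with the barrier? The overall reaction comes with a reaction energy of -41.0 kcal/mol in electronic energy between the separate, relaxed molecules of the two sides at ωB97M-V/def2-TZVP//B3LYP-D3(BJ)/def2-SVP in the gas phase for the trifluoromethyl member. Next stands a reaction energy of -41.7 kcal/mol in electronic energy between the separate, relaxed molecules of the two sides at ωB97M-V/def2-TZVP//B3LYP-D3(BJ)/def2-SVP in the gas phase for the methoxy member. The computed value then continues with a reaction energy of -40.1 kcal/mol in electronic energy between the separate, relaxed molecules of the two sides at ωB97M-V/def2-TZVP//B3LYP-D3(BJ)/def2-SVP in the gas phase for the bromo member. The remaining reactant has a reaction energy of -37.3 kcal/mol in electronic energy between the separate, relaxed molecules of the two sides at ωB97M-V/def2-TZVP//B3LYP-D3(BJ)/def2-SVP in the gas phase for the methylthio member.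

The saddle point itself remains to be examined. The charges are IAO charges and the bond orders are of Wiberg's kind, in the IAO basis, at B3LYP-D3(BJ)/def2-SVP. Where on the path does it lie? The transition state is early in all four members. How long are the two breaking bonds there? The optimised structures have 1.72 Å for C7-C1 and 1.94 Å for C2-O8 at the transition state of the trifluoromethyl member, alongside 1.69 Å for C7-C1 and 1.95 Å for C2-O8 at the transition state of the methoxy member. The other two have 1.71 Å for C7-C1 and 1.96 Å for C2-O8 at the transition state of the bromo member, alongside 1.71 Å for C7-C1 and 1.96 Å for C2-O8 at the transition state of the methylthio member. Which of the two bonds has come further? C2-O8 is further along than C7-C1 at the transition state of the trifluoromethyl member, and at the transition state of the methoxy member, C2-O8 is further along than C7-C1. Likewise, at the transition state of the bromo member, C7-C1 is less advanced than C2-O8, and at the transition state of the methylthio member, C7-C1 is less advanced than C2-O8. One atom remains to compare: C2, the ring carbon bonded to both C10 and O8 in the reactants. In rising order of the charge on C2 at the transition state: the methoxy member, 0.02 e; the bromo member, 0.06 e, and the methylthio member, 0.06 e, and the trifluoromethyl member, 0.06 e, about the same.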